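The eye goes straight to the acetate group on the ring: `c1cc(F)c(S(=O)(=O)N2CCO[CH2:9][C@H:8](C2)[O:7][C:3](C)=[O:5])cc1C(=O)Nc1cc(Cl)c(cc1)F>>C[C:3]([OH:5])=[O:7].O1CCN(S(=O)(c2c(F)ccc(c2)C(Nc2ccc(c(Cl)c2)F)=O)=O)C[CH:8]=[CH:9]1`. Read left to right, the step is a loss of acetic acid from an acetate.

The acetate sits on C8, and C8 is bonded to C9, which carries H9 and the ring oxygen. The ring has seven members, one oxygen and one nitrogen among them, and the nitrogen bears an arylsulfonyl group. As drawn, O5-H9 forms, while O7-C8 and C9-H9 break. C3-O5 becomes a single bond, C3-O7 rises to a double bond, and C8-C9 becomes a double bond.

The forecaster pictured O5 reaching around to take H9 from C9 as O7-C8 breaks. It reasoned that the carbon-oxygen bond would stretch ahead of the hydrogen transfer. Cationic character should then gather on C8, and negative charge should gather on the departing acetate. The forecaster judged that a secondary centre would favour this ionic character. It thought the neighbours of C8 would offer little help. The ring oxygen and the sulfonylated nitrogen should both pull electron density away and raise the cost of charge separation in the gas phase. The forecaster argued that the ring oxygen would also make H9 somewhat more acidic. It expected a further benefit from the enol ether, which would be stabilised by conjugation. The forecaster concluded that these opposing effects would roughly cancel and that the barrier should stay near that of a simple secondary acetate. For the geometry, it expected H9 in flight between C9 and O5. The forecaster reasoned that the basic carboxylate oxygen would pull strongly, so H9 should sit slightly nearer O5 than C9.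

OrbMol v2 (a neural network potential) yielded the energies and structures. The potential mimics ωB97M-V/def2-TZVPD. A small network trained on like steps at the potential's target DFT level corrected each electronic energy. Barriers count from the starting minimum, in gas-phase free energy (1 atm, 298 K, Grimme's treatment of low modes).

The computation finds an activation barrier of 48.9 kcal/mol. The blind forecast of 45.0 kcal/mol for the barrier lay 3.9 kcal/mol too low. For the overall step, the computed figure is an energy change of 4.4 kcal/mol from start to end of the path, with the products still together as one complex. The path was traced from one initial conformer.

Now the bonds themselves. The Wiberg bond orders are those of GFN2-xTB. On the acetate side, the reactant has O7-C8 measuring 1.43 Å at the path's start, and the saddle point shows an O7-C8 separation of 1.95 Å at the saddle. That structure carries an O7-C8 bond order of 0.37. Around C3 it has a C3-O5 bond order of 1.41 and a C3-O7 bond order of 1.46. In the ring it has a C8-C9 bond order of 1.35.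

That leaves the hydrogen. H9 sits between its two partners at the transition state, with a C9-H9 bond order of 0.44 and an O5-H9 bond order of 0.38. On the carbon side, the reactant has C9-H9 of length 1.09 Å at the reactant end of the path, and the optimised transition state has C9-H9 measuring 1.33 Å in the transition structure. The forecast of 1.36 Å for C9-H9 lay 0.03 Å too long. On the oxygen side, the acetic acid has O5-H9 of length 0.97 Å at the end of the path, and the transition state has O5-H9 measuring 1.28 Å in the transition structure. The forecast of 1.27 Å for O5-H9 turned out 0.01 Å too short. The thermal terms were taken from the potential without the correction.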